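I start from the drawing. The reactant is `C=[C:4](N)[C:9](=O)/[C:3](C)=[CH:2]\O`. C9 is a ketone carbon. On one side it holds C4, which carries an amino group and a terminal methylene end. On the other side it holds C3, which carries a methyl group and is doubly bonded to C2. C2 bears a hydroxyl group and one hydrogen.

Now the product, `C=[C:4](N)[CH:2](O)[C:3](C)=[C:9]=O`. C4 still has its amino group and its methylene end. But it now sits on C2. C2 keeps its hydroxyl group and its hydrogen. C9 has only C3 and its oxygen as neighbours, and it is doubly bonded to each.

I list the changes. C4-C2 forms. C9-C4 breaks. C9-C3 rises to a double bond. C3-C2 drops to a single bond. So the aminovinyl group moves from one end of the three-carbon chain to the other end. The reacting atoms C4, C9, C3 and C2 close a ring of four atoms at the transition state.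

My questions. Where do C4 and C2 stand near the start of the stretch in which the bonds change? Where on that stretch does the transition state lie? How high is the barrier? Does the path have one stage or several? And where do the two bonds at C4 stand on the far side of the top?

I need conventions before any number. For bonding, charges are IAO charges and bond orders are Wiberg bond orders in the IAO basis. For energies, the level is B3LYP-D3(BJ)/def2-SVP in the gas phase and the energies are given in electronic energy, unless something else is named; a barrier is counted from the minimum at the reactant end of the path.

I go to the reactant end and look at the gap between C4 and C2, and at the bond that holds C4 to the ketone carbon. In the calculation, at 3% of the stretch of the path in which the bonds change the electronic energy at B3LYP-D3(BJ)/def2-SVP in the gas phase is 44.1 kcal/mol above the minimum at the reactant end of the path, with C4-C2 at 2.46 Å (bond order 0.05), C9-C4 at 1.54 Å (0.91).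

Next I want the location of the top. Along the computed path, the transition state comes at 52% of the stretch of the path in which the bonds change. As a verdict on position, judged by how far the bond changes have come, the transition state is central.

What do the two bonds at C4 look like right there? At the saddle point, at 52% of the stretch of the path in which the bonds change the electronic energy at B3LYP-D3(BJ)/def2-SVP in the gas phase is 70.0 kcal/mol above the minimum at the reactant end of the path, with C4-C2 at 1.93 Å (bond order 0.46), C9-C4 at 1.75 Å (0.59).

I also ask where each of these two bonds passes its midpoint. For the new bond, C4-C2 is half changed at 54% of the stretch of the path in which the bonds change. For the old bond, C9-C4 is half changed at 59% of that stretch.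

Is there any intermediate stop on the way? On this question, the path runs in one stage.

Now I move past the top and look again at the same two distances from C4, one to C2 and one to C9. On the product side, at 75% of the stretch of the path in which the bonds change the electronic energy at B3LYP-D3(BJ)/def2-SVP in the gas phase is 57.6 kcal/mol above the minimum at the reactant end of the path, with C4-C2 at 1.71 Å (bond order 0.78), C9-C4 at 1.99 Å (0.25).

That leaves the height. For the migration the calculation finds a barrier in electronic energy above the minimum at the reactant end of the path at B3LYP-D3(BJ)/def2-SVP in the gas phase that comes to 70.0 kcal/mol. A second energy evaluation on the same geometries yields a barrier in electronic energy above the minimum at the reactant end of the path at ωB97M-V/def2-TZVP//B3LYP-D3(BJ)/def2-SVP in the gas phase that comes to 68.1 kcal/mol.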